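Read the reactant `[H]/N=[C:8](N)\[NH+:5]=[C-:3]\[H]` as drawn. C3 sits at the chain's tip, carries one hydrogen and a formal negative charge, and is double-bonded to N5. N5 carries a hydrogen and a formal positive charge, and its third neighbour is C8. C8 is the carbon of an amidine group, holding an amino group and an imine nitrogen with its own hydrogen. In the product `[H]/N=[C:8](N)\[CH:3]=[N:5]\[H]` both formal charges are gone, C8 is attached to C3, and N5 is a plain imine nitrogen with one hydrogen. Two bonds change between the drawings. C8-N5 breaks. C8-C3 forms. The three reacting atoms make a ring of three at the transition state.

What would one say from the structures alone? The forecaster reasoned that wiping out the charge separation should put the product well below the reactant. It reasoned that the two amidine nitrogens could feed electron density into C8 and carry positive character there while that carbon was only weakly attached. The forecaster thought that this, along with lone-pair donation from N5 toward C3, should keep the barrier moderate. It also expected the energy release to pull the transition state toward the reactant side. For the geometry, the forecaster pictured C8-N5 stretched beyond a normal single bond, and it expected C8-C3 to be long at that point. The forecaster concluded that the breaking bond would have given up the greater share of its bond order, and that the forming bond would have picked up only a fraction of its own.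

The saddle point and the energies are the RGD1 data set's: electronic energies at B3LYP-D3/TZVP in the gas phase, each side as the set optimised it. The set assigned the saddle point to this reaction with a trained classifier and reports no path followed from it at a DFT level. Bond orders (Wiberg, IAO basis) and IAO charges are ours, at B3LYP-D3(BJ)/def2-SVP on the set's geometries. The set lists the step the other way round, so the barrier at the set's level is counted from the set's energies of the saddle point and of the side told here as the reactant.

The optimised saddle point has C8-N5 at 1.53 Å and C8-C3 at 1.67 Å at the transition state. For the breaking bond, the forecast of 1.62 Å for C8-N5 was 0.09 Å too long, which counts as a hit. As to the forming bond, the forecast of 1.95 Å for C8-C3 was 0.28 Å too long. The bond orders that go with these lengths are a C8-N5 bond order of 0.74 and a C8-C3 bond order of 0.60. The forecast that C8-N5 would be further along than C8-C3 at the transition state does not hold: at the transition state, C8-N5 is less advanced than C8-C3; by the shares of their change, 60% for C8-C3 and 23% for C8-N5. Where does that place the saddle point between the two sides? By the bond orders, on average the two forming and breaking bonds stand at 42% of their change in bond order, and the transition state is central.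

Now the energies. How high is the climb? The calculation finds a barrier above the reactant that comes to 48.1 kcal/mol. On that height, the blind forecast of 22.0 kcal/mol for the barrier was 26.1 kcal/mol too low. Comparing the two sides yields a reaction energy that comes to -31.9 kcal/mol. The way back from the diimine faces an 80.0 kcal/mol reverse barrier above the product.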